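Let us read the board before anything else: `COC(=O)[C:5]1=[CH:4]C[CH:6]=[CH:9]1.c1coc([CH:7]=[O:8])n1>>COC(=O)[C:5]1=[CH:9][C@H:6]2C[C@@H:4]1[C@H:7](c1ncco1)[O:8]2`. The five-membered ring `COC(=O)[C:5]1=[CH:4]C[CH:6]=[CH:9]1` carries a methoxycarbonyl group on C5, and its partner is the aldehyde `[O:8]=[CH:7]c1ncco1`, with C7 and O8 as the carbonyl atoms. Our second diene, `C[C:5]1=[CH:4]C[CH:6]=[CH:9]1`, has a methyl group on that same C5, and the aldehyde stays as it is. Two bonds form, C4-C7 and C6-O8. C5 takes part in neither of them, so the group we vary stands next to C4, an atom that gains a bond. In the drawn product C5-C9 rises to a double bond, while C4-C5, C9-C6 and C7-O8 each drop to a single bond.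

What should the change do? The forecaster reasoned that electrons should flow from the diene into the carbonyl, and that the barrier should respond to how electron-rich the diene is. The forecaster expected the methyl group to act as a mild donor and to help the new bond at C4. The forecaster argued that the ester should pull density out of the diene and weaken its match with the carbonyl. It reasoned that the conjugation of the ester with the ring would be partly lost on the way to the product. The forecaster expected the methyl member to have the lower barrier and named a figure for the gap.

The setting, unless another is named: electronic energy, ωB97M-V/def2-TZVP//B3LYP-D3(BJ)/def2-SVP, the gas phase, with a barrier measured from the separated molecules. The blind forecast that the methyl member would have the lower barrier holds: the barrier in electronic energy above the separated molecules at ωB97M-V/def2-TZVP//B3LYP-D3(BJ)/def2-SVP in the gas phase for the methyl member, 16.7 kcal/mol, is lower than that for the methoxycarbonyl member, 19.2 kcal/mol. For the gap itself, the barrier in electronic energy above the separated molecules at ωB97M-V/def2-TZVP//B3LYP-D3(BJ)/def2-SVP in the gas phase of the methoxycarbonyl member lies 2.5 kcal/mol above that of the methyl member. The blind forecast of 2.5 kcal/mol for the gap by which the methyl member would lie below the other, both barriers taken in electronic energy above the separated molecules at ωB97M-V/def2-TZVP//B3LYP-D3(BJ)/def2-SVP in the gas phase, came out exactly right, which counts as a hit.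

Now we turn to the saddle points, both exo, with the reacting atoms in a ring of six atoms. The group stands next to C4. The bond to ask about is C4-C7, and then C6-O8. The bond orders are of Wiberg's kind, in the IAO basis, at B3LYP-D3(BJ)/def2-SVP. The two members are about the same in the C4-C7 distance, the mean share of their change in bond order that the two forming bonds have made and the synchronicity, all at the transition state. Side by side, the methyl member shows C4-C7 at 1.99 Å and C6-O8 at 2.04 Å at the transition state of the methyl member, and the methoxycarbonyl member shows C4-C7 at 2.01 Å and C6-O8 at 2.01 Å at the transition state of the methoxycarbonyl member. On the position along the path, the transition state is central in both members.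

Where does each step end? The methoxycarbonyl member arrives at `COC(=O)C1=C[C@H]2C[C@@H]1[C@H](c1ncco1)O2` and the methyl member at `CC1=C[C@H]2C[C@@H]1[C@H](c1ncco1)O2`. The reaction energy in electronic energy between the separate, relaxed molecules of the two sides at ωB97M-V/def2-TZVP//B3LYP-D3(BJ)/def2-SVP in the gas phase for the methyl member, -14.1 kcal/mol, and that for the methoxycarbonyl member, -13.3 kcal/mol, are about the same.

One more pair of barriers goes on the board: the barrier in electronic energy above the separated molecules at B3LYP-D3(BJ)/def2-SVP in the gas phase for the methoxycarbonyl member, 15.9 kcal/mol, is higher than that for the methyl member, 13.9 kcal/mol.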